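Which groups stand on the reacting atoms of `O=c1o[cH:5][cH:8][cH:6][cH:4]1.O=C/[CH:2]=[CH:1]/C(F)(F)F>>O=C[C@@H:2]1[C@@H:4]2C(=O)O[C@@H:5]([CH:8]=[CH:6]2)[C@H:1]1C(F)(F)F`? The first molecule is a six-membered ring holding one oxygen atom and one carbonyl group. In that ring C4 is bonded to the carbonyl carbon, C5 is bonded to the ring oxygen, and C6 and C8 lie between them. In the second molecule C2 carries the aldehyde group and C1 carries the trifluoromethyl group.

As drawn, from left to right, this step is a Diels-Alder reaction of a 2-pyrone with an alkene.

Which bonds change? Two bonds form, C4-C2 and C5-C1. C4-C6 drops to a single bond, C8-C5 drops to a single bond, C2-C1 drops to a single bond and C6-C8 rises to a double bond.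

What might the structures promise? The forecaster judged the ring to be a poor diene. It reasoned that the ring carbonyl would lower the energy of the occupied frontier orbital. The alkene should be a good acceptor, but the forecaster thought the orbital match would stay moderate. The forecaster concluded that the poor diene would set the barrier.

Turning two pi bonds into two sigma bonds should release energy. The forecaster argued that the ring would forfeit a stabilisation of its own, and it reasoned that this penalty would offset a good part of the gain.

How high is the saddle point? The setting, unless another is named: electronic energy, ωB97M-V/def2-TZVP//B3LYP-D3(BJ)/def2-SVP, the gas phase, with a barrier measured from the separated molecules. The calculation gives a barrier that comes to 17.1 kcal/mol above the separated molecules, in electronic energy at ωB97M-V/def2-TZVP//B3LYP-D3(BJ)/def2-SVP in the gas phase. The blind forecast of 24.0 kcal/mol for the barrier in electronic energy above the separated molecules at ωB97M-V/def2-TZVP//B3LYP-D3(BJ)/def2-SVP in the gas phase came out 6.9 kcal/mol too high.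

What happens to that height as the kind of energy changes? With zero-point energy the step has a barrier that comes to 18.4 kcal/mol above the separated molecules, in electronic energy with zero-point energy at ωB97M-V/def2-TZVP//B3LYP-D3(BJ)/def2-SVP in the gas phase. Enthalpy comes next, with a barrier that comes to 17.7 kcal/mol above the separated molecules, in enthalpy at ωB97M-V/def2-TZVP//B3LYP-D3(BJ)/def2-SVP in the gas phase.

The free energy of activation is the free-energy gap between the saddle point and the separated molecules, the quantity that carries the thermal and entropy terms along with the electronic energy. The plain harmonic treatment yields a barrier that comes to 32.4 kcal/mol above the separated molecules, in free energy (harmonic, 1 atm) at ωB97M-V/def2-TZVP//B3LYP-D3(BJ)/def2-SVP in the gas phase. Treating the low modes separately yields a barrier that comes to 32.9 kcal/mol above the separated molecules, in free energy (low modes after Grimme, 1 atm) at ωB97M-V/def2-TZVP//B3LYP-D3(BJ)/def2-SVP in the gas phase. The choice of standard state remains, and it leads to a barrier that comes to 30.5 kcal/mol above the separated molecules, in free energy (harmonic, 1 M) at ωB97M-V/def2-TZVP//B3LYP-D3(BJ)/def2-SVP in the gas phase. With both choices made, the step shows a barrier that comes to 31.0 kcal/mol above the separated molecules, in free energy (low modes after Grimme, 1 M) at ωB97M-V/def2-TZVP//B3LYP-D3(BJ)/def2-SVP in the gas phase.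

What does the method do to the same geometries? With the saddle point and the minima on both sides kept as optimised at B3LYP-D3(BJ)/def2-SVP, the barrier in electronic energy above the separated molecules in the gas phase comes to 12.2 kcal/mol at B3LYP-D3(BJ)/def2-SVP, 13.7 kcal/mol at PBE0-D3(BJ)/def2-TZVP, 15.2 kcal/mol at ωB97X-D/def2-SVP and 17.1 kcal/mol at ωB97M-V/def2-TZVP. Two of these can also be set directly against the level of the geometries. Set against B3LYP-D3(BJ)/def2-SVP, PBE0-D3(BJ)/def2-TZVP//B3LYP-D3(BJ)/def2-SVP raises the barrier, counted from the separated molecules, by 1.5 kcal/mol; both barriers are in electronic energy in the gas phase. Set against B3LYP-D3(BJ)/def2-SVP, ωB97X-D/def2-SVP//B3LYP-D3(BJ)/def2-SVP raises the barrier, counted from the separated molecules, by 3.0 kcal/mol; both barriers are in electronic energy in the gas phase.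

Where does the step lead? The path has a -22.0 kcal/mol reaction energy between the minima at the two ends of the path, in electronic energy at ωB97M-V/def2-TZVP//B3LYP-D3(BJ)/def2-SVP in the gas phase. It also has a -15.1 kcal/mol reaction energy between the minima at the two ends of the path, in electronic energy at B3LYP-D3(BJ)/def2-SVP in the gas phase. The step shows a -30.4 kcal/mol reaction energy between the separate, relaxed molecules of the two sides, in electronic energy at ωB97M-V/def2-TZVP//B3LYP-D3(BJ)/def2-SVP in the gas phase. The blind forecast of -10.0 kcal/mol for the reaction energy in electronic energy between the separate, relaxed molecules of the two sides at ωB97M-V/def2-TZVP//B3LYP-D3(BJ)/def2-SVP in the gas phase came out 20.4 kcal/mol too high.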